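`[CH:4]#[N+:2][NH-:7].CC[C:9](C)=[CH2:6]>>CC[C@:9]1(C)[CH:4]=[N:2][NH:7][CH2:6]1`

`[CH:4]#[N+:2][NH-:7].C[C:9]([N+](=O)[O-])=[CH2:6]>>C[C@:9]1([N+](=O)[O-])[CH:4]=[N:2][NH:7][CH2:6]1`

Each of the two reactions drawn here, read from left to right, is a 1,3-dipolar cycloaddition of a nitrile imine to an alkene.

Common to both reactions is the nitrile imine, a chain of three atoms: C4 carries one hydrogen and is triple-bonded to N2, which bears the formal positive charge, while N7 carries one hydrogen and the formal negative charge. Also common are the alkene's terminal methylene carbon C6, double-bonded to C9, and the methyl group on C9. In each reaction two bonds form, C4-C9 and N7-C6, and no bond breaks. C9-C6 drops to a single bond, and C4-N2 goes from a triple to a double bond. The changed group sits directly on C9, an atom that gains a bond: an ethyl group in the ethyl member, a nitro group bound through its nitrogen in the nitro member. Each product is a five-membered ring of C4, N2, N7, C6 and C9, with C9 bearing the methyl group and the changed group.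

Both levels are asked on one set of geometries, optimised at B3LYP-D3(BJ)/def2-SVP; either member's barrier starts from the separated molecules; which barrier is the lower is said only for gaps over 1.0 kcal/mol; the barriers are told in electronic energy, in the gas phase. The ethyl member's barrier stands at 13.1 kcal/mol and the nitro member's at 5.4 kcal/mol at M06-2X/def2-TZVP; between the two lies a gap of 7.7 kcal/mol, the nitro member being the lower. The barriers at ωB97M-V/def2-TZVP are 11.6 kcal/mol for the ethyl member and 4.7 kcal/mol for the nitro member; the gap is 6.9 kcal/mol, and the lower barrier is the nitro member's. The barriers move by -1.5 kcal/mol for the ethyl member and by -0.7 kcal/mol for the nitro member between M06-2X/def2-TZVP and ωB97M-V/def2-TZVP; the gap between the two, counted as the nitro member's barrier less the ethyl member's, changes from -7.7 kcal/mol to -6.9 kcal/mol, by 0.8 kcal/mol. Taking the counted pairs of the class together, 115 pairs of 134 reactions, a barrier's move has a median size of 1.4 kcal/mol, a gap's move one of 0.2 kcal/mol, and eight of ten gaps move by no more than 0.4 kcal/mol; of the 83 pairs whose gap is called at M06-2X/def2-TZVP, the order is kept at ωB97M-V/def2-TZVP by 81, turned round by none and too close to call for 2; this pair is one of those counted. Turning to a further pair of the class, the gap at M06-2X/def2-TZVP stands for the gap at ωB97M-V/def2-TZVP, give or take 0.4 kcal/mol in eight cases of ten; against a gap's 0.2 kcal/mol, a barrier's own median move is 1.4 kcal/mol: twice as much or more; these numbers are on the change of level alone, not on how true either level is. This pair's own move of the gap, 0.8 kcal/mol, lies beyond the 0.4 kcal/mol of eight in ten; the pair's order holds: the nitro member has the lower barrier at M06-2X/def2-TZVP and at ωB97M-V/def2-TZVP.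

How often such an estimate holds was counted on some computed cases of the class; for further cases it may hold less often.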